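`COC(=O)[C:2](=[CH2:4])[CH2:1][N+:3](C)(C)[O-:5]`

C4-O5 has to form and C1-N3 has to break in `COC(=O)[C:2](=[CH2:4])[CH2:1][N+:3](C)(C)[O-:5]>>COC(=O)[C:2]([CH2:4][O:5][N:3](C)C)=[CH2:1]`. As drawn, from left to right, this step is a [2,3]-Meisenheimer rearrangement of an allylic amine oxide.

What does the reactant `[CH2:4]=[C:2]([CH2:1][N+:3](C)(C)[O-:5])C(=O)OC` hold at nitrogen? N3 carries a positive formal charge and four substituents: two methyl groups, the methylene carbon C1 and the oxygen O5, which carries the negative formal charge.

What lies on the other side of C1? C1 is joined to C2, an alkene carbon that also bears the methyl ester group through its carbonyl carbon. C2 is double-bonded to C4, a terminal methylene with two hydrogens and no other substituent. The path from O5 to C4 in the drawing runs through N3, C1 and C2.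

How do the carbon-carbon bonds change? C2-C1 rises to a double bond, and C4-C2 drops to a single bond.

What is new in the product `[CH2:1]=[C:2]([CH2:4][O:5][N:3](C)C)C(=O)OC`? O5 now bridges C4 and N3, N3 is a neutral amine nitrogen, and C1 is the terminal methylene of the alkene.

Counted from the reactant at its lowest located minimum: electronic energies, gas phase, geometries from B3LYP-D3(BJ)/def2-SVP throughout.

From M06-2X/def2-TZVP to ωB97M-V/def2-TZVP this step's barrier goes from 18.3 kcal/mol to 16.7 kcal/mol: by -1.6 kcal/mol. That move has a median of -1.5 kcal/mol in its class (91 steps computed alike) and runs from -1.9 kcal/mol to +0.1 kcal/mol in eight of ten: this step lies inside that span. The steps scatter around the class's median move, -1.5 kcal/mol, by more than its size, so mind the allowance first; the barrier at ωB97M-V/def2-TZVP of a next step computed alike is estimated by its barrier at M06-2X/def2-TZVP with the class's median added, give or take 1.6 kcal/mol: for eight of ten or more of the counted steps the allowance was enough. Left as it stands, this step's 18.3 kcal/mol at M06-2X/def2-TZVP lies 1.6 kcal/mol from its barrier at ωB97M-V/def2-TZVP; after the median is added the sum, 16.8 kcal/mol, stands 0.1 kcal/mol away, within the allowance. None of the 91 steps counted is this step.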